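What happens in `C[C:6](=[N:3]\N)/[C:7](N)=[CH:4]/N>>C[C:6]1=[C:7](N)[CH:4](N)[N:3]1N`, and what can I say about its barrier?

Start with the bonds that have to be made and broken. C4-N3 forms, and no bond breaks outright; C7-C4, C7-C6 and C6-N3 each change their order. A class means here the same pattern of bonds that form, break or change their order, between the same elements; its members are steps of two public data sets, computed anew.

Now let us read the reactant as drawn, atom by atom. It is an open chain of four atoms, N3, C6, C7 and C4, with a double bond at each end, C6-N3 and C7-C4, and the single bond C7-C6 between them. Each of these four atoms carries a group outside the chain. N3 bears an amino group, C6 bears a methyl group, C7 bears a second amino group, and C4 bears a third amino group. Of the four, C4 alone bears a hydrogen. No atom carries a formal charge, and reactant and product are isomers, with no atom entering or leaving.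

What has to happen is that the two ends of the chain, N3 and C4, join. At the saddle point the reacting atoms N3, C6, C7 and C4 form a ring of four atoms. C7-C4 drops to a single bond, C6-N3 drops to a single bond, and C7-C6 rises to a double bond.

The product is a ring of four atoms, whose one double bond is C7-C6 and whose new bond is C4-N3. C4 now bears its hydrogen and its amino group on a ring carbon with four single bonds, and N3 now has three single bonds, to C4, to C6 and to its amino group.

Barriers from the minimum at the reactant end of the path, in electronic energy, in the gas phase, on geometries optimised at B3LYP-D3(BJ)/def2-SVP. At M06-2X/def2-TZVP this step's barrier is 35.7 kcal/mol, at ωB97M-V/def2-TZVP 34.4 kcal/mol: a move by -1.3 kcal/mol. For that change the class's median is -1.6 kcal/mol over 261 steps computed alike; eight of ten lie between -2.2 kcal/mol and -1.2 kcal/mol; this step lies inside that span. In eight of ten or more of these steps the class's median, added to the barrier at M06-2X/def2-TZVP, gave the barrier at ωB97M-V/def2-TZVP to within 0.6 kcal/mol: on a next step of the class computed alike allow for that much. This step's own sum, 34.1 kcal/mol, misses its barrier at ωB97M-V/def2-TZVP by 0.3 kcal/mol: within the allowance; without the median added the miss is 1.3 kcal/mol; this step is one of the 261 steps counted.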